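`O=[N+]([O-])c1ccc([C:1]#[N+:9][CH2-:4])cc1.COC[C:5]#[CH:2]>>COC[C:5]1=[CH:2][CH2:4][N:9]=[C:1]1c1ccc([N+](=O)[O-])cc1`

`O=[N+]([O-])c1ccc([C:1]#[N+:9][CH2-:4])cc1.C1CC1[C:5]#[CH:2]>>O=[N+]([O-])c1ccc([C:1]2=[N:9][CH2:4][CH:2]=[C:5]2C2CC2)cc1`

As drawn, from left to right, either reaction is a 1,3-dipolar cycloaddition of a nitrile ylide to an alkyne.

Same in both: the nitrile ylide. C1 carries an aryl ring with a nitro group para to it, C1 is triple-bonded to N9, and N9 is bonded to the methylene end, C4. Formal plus on N9, formal minus on C4. The partner in both is a terminal alkyne, with C2 as the carbon that bears hydrogen and C5 as the inner carbon.

Two bonds form, C1-C5 and C4-C2, and no bond breaks as drawn. C5-C2 is triple in the alkyne and double in the product. C1-N9 is triple in the ylide and double in the product. So the chain C1, N9, C4 and the pair C5, C2 close into one five-membered ring.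

One group is changed, the one on C5. The methoxymethyl member has a methylene there, joined through oxygen to a methyl. The cyclopropyl member has a three-membered carbon ring there, attached through one of its ring carbons. In both members the group sits directly on a reacting atom, one that gains a bond, C1-C5.

The products are neutral rings apart from the nitro group. C4 is a ring methylene between N9 and C2, C2 keeps its hydrogen, and the aryl ring stays on C1. The methoxymethyl member's product has methoxymethyl on C5, the cyclopropyl member's product cyclopropyl.

The barriers are given in electronic energy, all of them at B3LYP-D3(BJ)/def2-SVP; for either member a barrier is the height above the separated molecules; one set of geometries, from the gas phase, serves both media; no lower barrier is named where the two lie within 1.0 kcal/mol.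

In the gas phase the calculation gives 2.0 kcal/mol for the methoxymethyl member and 5.1 kcal/mol for the cyclopropyl member; the methoxymethyl member's is the lower by 3.1 kcal/mol.

The methoxymethyl member's barrier stands at 3.5 kcal/mol and the cyclopropyl member's at 6.1 kcal/mol in a conductor-like polarizable continuum model of toluene: the two lie 2.6 kcal/mol apart, and the methoxymethyl member has the lower barrier.

Between the gas phase and the conductor-like model of toluene the two barriers move by +1.5 kcal/mol (the methoxymethyl member) and +1.0 kcal/mol (the cyclopropyl member); the gap, the cyclopropyl member's barrier less the methoxymethyl member's, goes from +3.1 kcal/mol to +2.6 kcal/mol: a move of 0.5 kcal/mol.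

Across 164 counted pairs of 191 reactions in this class, a single barrier moves by a median of 1.0 kcal/mol, the gap of a pair by a median of 0.3 kcal/mol, signs left aside; eight of ten gaps stay within 0.5 kcal/mol; among the 113 pairs with a called gap in the gas phase the order is the same in the conductor-like model of toluene for 108, the other way round for none and too close to call for 5; this pair is one of those counted.

With a further pair of the class in view, carry the gap over from the gas phase to the conductor-like model of toluene unchanged and allow 0.5 kcal/mol, which covers eight cases of ten; the barriers themselves move at least twice as far: 1.0 kcal/mol in the median against 0.3 kcal/mol; these numbers are on the change of medium alone, not on how true the continuum model is.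

Worked on this pair: a move of 0.5 kcal/mol, within the allowance of 0.5 kcal/mol; the order of the two holds, with the methoxymethyl member the lower in the gas phase as in the conductor-like model of toluene.

How often such an estimate holds was counted on some computed cases of the class; for further cases it may hold less often.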